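`[CH:9]#[N+:2][NH-:1].COC(=O)[C:4](C1CC1)=[O:6]`

The bonds to make here are C9-O6 and N1-C4, in the reaction as drawn: `[CH:9]#[N+:2][NH-:1].COC(=O)[C:4](C1CC1)=[O:6]>>COC(=O)[C@:4]1(C2CC2)[NH:1][N:2]=[CH:9][O:6]1`. Nothing is broken outright. O6-C4 drops to a single bond, and C9-N2 is drawn triple on the left and double on the right. On the left stands a chain of three atoms, C9, N2 and N1, with a plus charge on N2 and a minus charge on N1. C9 carries one hydrogen and N1 carries one hydrogen. The other molecule is a ketone whose carbonyl carbon C4 holds a cyclopropyl ring and a methyl ester group. The ends of the chain take the two atoms of the carbonyl group: C9 goes to O6, N1 goes to C4. That closes a ring of five atoms, C4, N1, N2, C9 and O6, and the formal charges are gone on the right.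

As drawn, from left to right, this step is a 1,3-dipolar cycloaddition of a nitrile imine to a carbonyl group.

A chemist planning this wants one number for the barrier, but which number is that? From where is it counted, and how far does it move when the energy is worked out another way?

For the energies, unless something else is named, barriers are counted from the separated molecules and given in electronic energy, in the gas phase, at ωB97M-V/def2-TZVP//B3LYP-D3(BJ)/def2-SVP. In the calculation, this step has a 4.6 kcal/mol barrier in electronic energy above the separated molecules at ωB97M-V/def2-TZVP//B3LYP-D3(BJ)/def2-SVP in the gas phase.

The two partners also sit together in a complex at the reactant end of the path, and that minimum is a starting point of its own. From there, the computed step shows a 10.8 kcal/mol barrier in electronic energy above the complex of the two partners at ωB97M-V/def2-TZVP//B3LYP-D3(BJ)/def2-SVP in the gas phase.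

How far apart do the two zeros lie on the level used for the geometries? Counted from the complex of the two partners the barrier in electronic energy at B3LYP-D3(BJ)/def2-SVP in the gas phase is 8.3 kcal/mol higher than counted from the separated molecules. One caution: in a basis of this size each partner borrows the other's basis functions once the two are close, which lowers the complex and the transition state by a few kcal/mol against the separated molecules (basis-set superposition).

Now take the same structures and work out their energies again with other methods. On the geometries optimised at B3LYP-D3(BJ)/def2-SVP, the saddle point's and those of the minima on both sides, the barrier in electronic energy above the separated molecules in the gas phase comes to 2.3 kcal/mol at B3LYP-D3(BJ)/def2-SVP, 8.6 kcal/mol at B3LYP/6-31G(d), 4.4 kcal/mol at M06-2X/6-311+G(d,p), 5.8 kcal/mol at ωB97X-D/6-311+G(d,p) and 4.6 kcal/mol at ωB97M-V/def2-TZVP.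

Each of these can be set against the level that produced the geometries. Starting with the smallest basis among them, in electronic energy in the gas phase, the change from B3LYP-D3(BJ)/def2-SVP to B3LYP/6-31G(d)//B3LYP-D3(BJ)/def2-SVP raises the barrier, counted from the separated molecules, by 6.3 kcal/mol (this shift includes the effect of dropping the dispersion correction). Next, in electronic energy in the gas phase, the change from B3LYP-D3(BJ)/def2-SVP to M06-2X/6-311+G(d,p)//B3LYP-D3(BJ)/def2-SVP raises the barrier, counted from the separated molecules, by 2.1 kcal/mol. Then, in electronic energy in the gas phase, the change from B3LYP-D3(BJ)/def2-SVP to ωB97X-D/6-311+G(d,p)//B3LYP-D3(BJ)/def2-SVP raises the barrier, counted from the separated molecules, by 3.5 kcal/mol.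

Where does the step lead? It ends at the ring `COC(=O)[C@]1(C2CC2)NN=CO1`. The computed step shows a reaction energy that comes to -39.2 kcal/mol in electronic energy between the minima at the two ends of the path at B3LYP-D3(BJ)/def2-SVP in the gas phase. The same step has a reaction energy that comes to -48.1 kcal/mol in electronic energy between the minima at the two ends of the path at ωB97M-V/def2-TZVP//B3LYP-D3(BJ)/def2-SVP in the gas phase.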